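`C/[CH:2]=[CH:3]/Cl.FC(F)(F)[C:7](=[O:10])[O:1][OH:6]>>C[C@@H:2]1[C@@H:3](Cl)[O:6]1.FC(F)(F)[C:7]([OH:10])=[O:1]`

`CS(=O)(=O)/[CH:3]=[CH:2]/C.FC(F)(F)[C:7](=[O:10])[O:1][OH:6]>>CS(=O)(=O)[C@H:3]1[C@H:2](C)[O:6]1.FC(F)(F)[C:7]([OH:10])=[O:1]`

Read from left to right, both reactions drawn here are of one class: each is an epoxidation of an alkene by a peracid (the Prilezhaev reaction).

Both reactions share one oxidant, trifluoroperacetic acid, and one reacting core. In the acid, C7 carries a trifluoromethyl group and the carbonyl oxygen O10, and it is joined through O1 to O6, which bears H6. In the alkene, C2 and C3 are joined by the double bond, and C2 carries a methyl group in each reaction. The bond changes are the same in the chloro member and the methylsulfonyl member. O6 passes to the alkene: C2-O6 and C3-O6 form, and O6-O1 breaks. H6 moves from O6 to O10, so O6-H6 breaks and H6-O10 forms. C2-C3 drops to a single bond, C7-O10 drops to a single bond, and O1-C7 rises to a double bond. The one group that is changed stands on C3. The chloro member has a chlorine atom there; the methylsulfonyl member has a methylsulfonyl group, bound through its sulfur. C3 is an atom that gains a bond to O6, so the changed group sits directly on a reacting atom. Each reaction yields trifluoroacetic acid and an epoxide, a three-membered ring of two carbons and one oxygen. The ring carbons of the epoxide carry the methyl group and, on the neighbouring carbon, the group that differs between the two reactions.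

A gap is called only where it is larger than 1.0 kcal/mol; the numbers compared are electronic energies at B3LYP-D3(BJ)/def2-SVP; both members' barriers are counted from the separated molecules; both media are asked on one set of geometries, optimised in the gas phase. In the gas phase one finds a barrier of 8.0 kcal/mol for the chloro member and of 8.4 kcal/mol for the methylsulfonyl member; with 0.4 kcal/mol between the two, the barriers are too close to call. The barriers in a conductor-like polarizable continuum model of toluene are 6.8 kcal/mol for the chloro member and 8.3 kcal/mol for the methylsulfonyl member; the chloro member's is the lower by 1.5 kcal/mol. The change from the gas phase to the conductor-like model of toluene moves the chloro member's barrier by -1.2 kcal/mol and the methylsulfonyl member's by -0.1 kcal/mol; the methylsulfonyl member's barrier less the chloro member's makes a gap of +0.4 kcal/mol before the change and of +1.5 kcal/mol after, a move of 1.1 kcal/mol. For the 549 pairs counted in this class, which 402 reactions make up, barriers move by 0.8 kcal/mol in the median, gaps by 0.3 kcal/mol, each taken without its sign; in eight of ten pairs the gap moves by 0.7 kcal/mol at most; the order that is called in the gas phase, in 388 pairs, stands in the conductor-like model of toluene in 357, is turned round in none and is too close to call in 31; this pair is among those counted. When a further pair of the class is taken up, take the gap in the gas phase as the estimate of the gap in the conductor-like model of toluene, usually to within 0.7 kcal/mol; against a gap's 0.3 kcal/mol, a barrier's own median move is 0.8 kcal/mol: twice as much or more; how true the continuum model is lies outside these numbers. This pair's own move of the gap, 1.1 kcal/mol, lies beyond the 0.7 kcal/mol of eight in ten; the order of the two is too close to call in the gas phase and called in the conductor-like model of toluene, with the chloro member the lower.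

How often such an estimate holds was counted on some computed cases of the class; for further cases it may hold less often.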